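The case under discussion is this one: `[Pd+:2]<-1(<-[P:3](c2ccccc2)(CCC[P:4]1(c1ccccc1)c1ccccc1)c1ccccc1)[C@H:5](C(OC)=O)[CH2:6]c1cc(O)ccc1[C@H]1[C@H]2C(C)=CC[C@@](C2)(O)C(O1)(C)C>>[PdH+:2]<-1<-2(<-[P:3](c3ccccc3)(CCC[P:4]1(c1ccccc1)c1ccccc1)c1ccccc1)<-[CH:5](=[CH:6]2c1cc(O)ccc1[C@@H]1OC(C)([C@@]2(CC=C(C)[C@H]1C2)O)C)C(OC)=O`. The step is the loss of a beta hydrogen from a cationic palladium alkyl to the metal. At the far end of the drawing lies a bridged bicycle with a ring oxygen, a tertiary hydroxyl group, a carbon bearing two methyl groups and a ring alkene. OrbMol v2 (a neural network potential) provided energies and geometries. The bicycle is bonded through the carbon next to its ring oxygen to an aryl ring with a phenolic hydroxyl group, and that aryl ring is bonded to C6. C6 is bonded to C5, which carries a methyl ester and is bonded to Pd2. The ligands of Pd2 at the start include bis(diphenylphosphino)propane. The complex holds a single positive charge overall, and the counterion was left out. It is not drawn, but at the start H6 and C6 are already held by Pd2, an agostic contact. Arrows in the drawing mark atoms through which ligands lend electrons to the metal, and arrows from neighbouring carbons stand for one side-on hold. In the drawing Pd2-H6 forms while C6-H6 breaks; C6 joins Pd2 as part of the bound alkene.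

A blind forecast came first; the forecaster saw the drawing, the type of step and a note on the start, and no number. It reasoned that the start already stood well along the path, with the electron-hungry cation holding C6-H6 side-on, and that a small rotation and a further shift of H6 onto the metal, with no ligand lost and no vacant site to open, pointed to a small barrier. It judged that the wide-bite diphosphine, staying attached through both phosphorus atoms, crowded the square plane and pressed its phenyl rings against the large group on C6. It took the ester on C5 to strengthen the palladium-carbon bond and to leave the alkene a poor donor, though one still able to accept some back-donation from the hydride-rich metal. The substituted alkene seemed a weak ligand despite some help from conjugation with the aryl ring and ester, and the new hydride sat unfavourably opposite a phosphorus, which together made the end mildly uphill. Because the end lay above the start, the forecaster placed the saddle late, with Pd2-H6 almost a full bond and C6-H6 largely broken.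

OrbMol v2 imitates ωB97M-V/def2-TZVPD; a small network trained at that level on like steps corrected the electronic energies. At the start C5 stands across Pd2 from P4, at the end the former H6 from P3, and no rearranged form was examined. The scale is gas-phase electronic energy, from the starting form, except where stated. The calculation returns a barrier of 5.2 kcal/mol in electronic energy. The path started from one initial conformer. For the barrier in electronic energy the forecast was 6.0 kcal/mol, 0.8 kcal/mol too high. Alongside it stands 3.7 kcal/mol as the free energy of activation at 298 K and one atmosphere (low modes after Grimme). The correction enters the electronic energy only, and the thermal terms are the potential's own. The electronic energies hold no zero-point energy, while a hydrogen moves in this step. The end lies 2.4 kcal/mol above the start in electronic energy, and the free energy of the step at 298 K comes to 1.4 kcal/mol. The guess for end minus start in electronic energy, 3.5 kcal/mol, ended up 1.1 kcal/mol too high. One barrier of the step, forward or back, is near the error of the method.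

At the start C6-H6 is 1.17 Å, at the saddle point 1.69 Å. The guess for C6-H6 in the transition structure, 1.50 Å, proved 0.19 Å too short. Pd2-H6 moves from 1.58 Å at the transition state to 1.56 Å at the end. The guess for Pd2-H6 at the saddle, 1.62 Å, turned out 0.04 Å too long. Pd2-C6 passes from 2.34 Å at the start to 2.27 Å in the transition state, and Pd2-C5 is 2.05 Å at the start, 2.15 Å at the saddle and 2.28 Å at the end. C5-C6 measures 1.41 Å in the transition structure, against 1.50 Å at the start and 1.37 Å at the end. Pd2-P3 reads 2.32 Å at the transition state, against 2.24 Å at the start and 2.35 Å at the end, and Pd2-P4 is 2.33 Å at the start, 2.28 Å at the transition state and 2.25 Å at the end. At the end the two groups on the bound alkene stand on opposite sides of the double bond.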